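`C[N+:6](C)([CH2:2][CH3:4])[CH-:3]CC#N`

H4-C3, H4-C4 and C2-N6 are the bonds to account for in `C[N+:6](C)([CH2:2][CH3:4])[CH-:3]CC#N>>[CH2:4]=[CH2:2].C[N:6](C)[CH2:3]CC#N`.

The step drawn here, read from left to right, is an alpha',beta elimination of a free ammonium ylide over five centres, the ylide carbon taking the beta hydrogen, giving an alkene and a tertiary amine.

What stands on the left? One molecule, an ammonium ylide. N6 bears the positive charge and carries two methyl groups, an ethyl group and C3. C3 bears the negative charge, one hydrogen and a cyanomethyl group. In the ethyl group, C2 is the carbon on N6 and C4 is the methyl carbon, with H4 among its three hydrogens.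

What stands on the right? Two neutral molecules: ethene, made of C2 and C4, and an amine in which N6 carries the two methyl groups and C3.

Which bonds are new, and which are gone? H4-C3 forms, with H4 passing from C4 to C3, and C3 now bears two hydrogens. H4-C4 breaks. C2-N6 breaks. C4-C2 rises to a double bond, and C2 and C4 are both methylene ends.

One set of geometries, optimised at B3LYP-D3(BJ)/def2-SVP, serves both levels; the energies are electronic, in the gas phase; by reaction energy is meant the difference between the separate, relaxed molecules of the two sides.

At B3LYP-D3(BJ)/def2-SVP this step's reaction energy is -31.7 kcal/mol; at B3LYP-D3(BJ)/def2-TZVP it is -33.9 kcal/mol; the shift is -2.2 kcal/mol.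

Over 35 counted steps of this class, the median shift is -2.2 kcal/mol and eight of ten fall between -3.3 kcal/mol and -1.0 kcal/mol; this step is among those counted and lies inside that span.

As to a further step of the class, the reaction energy at B3LYP-D3(BJ)/def2-TZVP is estimated as the one at B3LYP-D3(BJ)/def2-SVP less 2.2 kcal/mol, with a margin of 1.2 kcal/mol, that span's farthest reach from its median; what the margin covers is the shift's spread among the counted steps, not the error of either level; in this class the margin exceeds half of the median shift (1.2 kcal/mol against 2.2 kcal/mol): eight of ten counted steps shift the same way, by anything from -3.3 kcal/mol to -1.0 kcal/mol, so the rule gives the direction rather than the size.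

On this step -31.7 kcal/mol less 2.2 kcal/mol gives -33.9 kcal/mol, which is the value computed at B3LYP-D3(BJ)/def2-TZVP to the tenth; without the median shift the two values lie 2.2 kcal/mol apart.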